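`CC(C)O[C@H:10]1[CH2:2][C@@H:6]2[CH:7]=[CH:4][C@H:1]1[CH:8]=[CH:9]2>>CC(C)O[CH:10]=[CH2:2].[cH:6]1[cH:7][cH:4][cH:1][cH:8][cH:9]1`

`N#CC[C@@H:10]1[CH2:2][C@H:6]2[CH:7]=[CH:4][C@@H:1]1[CH:8]=[CH:9]2>>N#CC[CH:10]=[CH2:2].[cH:6]1[cH:7][cH:4][cH:1][cH:8][cH:9]1`

The two reactions shown share their class: either one, taken from left to right as drawn, is a retro-Diels-Alder loss of an alkene from a bicyclooctadiene to an arene.

One thing separates the two structures: the group on C10. The isopropoxy member carries an isopropoxy group there, bonded through its oxygen; the cyanomethyl member carries a cyanomethyl group, bonded through its methylene carbon. On the left of each arrow stands one bicyclic molecule, with bridgeheads C1 and C6 joined by three two-carbon bridges: C10-C2, C4-C7 and C8-C9. On the right stand two molecules, benzene and an alkene that bears the group. Two bonds break in both members, C6-C2 and C1-C10. C10-C2 rises to a double bond, and those two carbons are the alkene on the right. The six atoms C6, C7, C4, C1, C8 and C9 make up the benzene ring: C6-C7, C6-C9, C4-C1 and C1-C8 gain double-bond character, and C7-C4 and C8-C9, drawn double on the left, become ring bonds. On the left the changed group sits directly on C10, an atom of the breaking C1-C10 bond. On the right it stands on C10 again, now an alkene carbon, and the benzene ring bears hydrogens alone.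

Two reaction energies within 1.0 kcal/mol of each other are too close to call; otherwise the more negative one is named as the lower; at neither level is a structure relaxed again: reactants and products stand as optimised at B3LYP-D3(BJ)/def2-SVP; both reaction energies are defined alike: the difference between the separate, relaxed molecules of the two sides, with the left-hand side subtracted; only the level changes; the reaction energies stay electronic and in the gas phase.

Taken at M06-2X/def2-TZVP, the reaction energy is -8.4 kcal/mol in the isopropoxy member's case and -2.8 kcal/mol in the cyanomethyl member's: a difference of 5.6 kcal/mol, and the isopropoxy member lies lower.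

At ωB97M-V/def2-TZVP the isopropoxy member shows a reaction energy of -4.3 kcal/mol, the cyanomethyl member one of 0.6 kcal/mol; the two differ by 4.9 kcal/mol, with the isopropoxy member the lower.

The difference, the cyanomethyl member's reaction energy less the isopropoxy member's, is itself a reaction energy: that of a formal exchange, the cyanomethyl member's reaction run forwards and the isopropoxy member's run backwards.

From M06-2X/def2-TZVP to ωB97M-V/def2-TZVP, +4.1 kcal/mol is the shift of the isopropoxy member's reaction energy and +3.4 kcal/mol that of the cyanomethyl member's; the difference was +5.6 kcal/mol and becomes +4.9 kcal/mol: a change of 0.7 kcal/mol.

In this class, where 130 pairs of 110 reactions are counted, by size, reaction energies shift by 3.3 kcal/mol in the median and differences change by 0.1 kcal/mol; eight in ten differences change by no more than 0.5 kcal/mol; of 66 pairs with a lower member at M06-2X/def2-TZVP, that member is still the lower at ωB97M-V/def2-TZVP in 62, the other one in none, and the call is too close in 4; this pair is one of the pairs counted for the class.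

Given a further pair from this class, the difference at ωB97M-V/def2-TZVP can be put equal to the one at M06-2X/def2-TZVP, a rule that is off by 0.5 kcal/mol or less eight times out of ten; the lower member stays the lower in 62 of 66 pairs that can be ranked; for a single reaction energy the median shift is 3.3 kcal/mol: at least twice a difference's 0.1 kcal/mol; what is measured is the change of level, not the error of either level.

In this pair the difference changes by 0.7 kcal/mol, outside the rule's 0.5 kcal/mol; and the isopropoxy member keeps the lower reaction energy from M06-2X/def2-TZVP to ωB97M-V/def2-TZVP.

How often such an estimate holds was counted on some computed cases of the class; for further cases it may hold less often.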